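Start with what sits around the reacting atoms in `O=C[C@@]1(F)C[C@@H:5]2[C:7](=O)[O:1][C@H:6]1[CH:2]=[CH:9]2>>O=[C:7]=[O:1].O=C[C@@]1(F)C[CH:5]=[CH:9][CH:2]=[CH:6]1`. On the left, C6 carries the ring oxygen O1, and its neighbour in the ring is the carbon bearing both a fluorine and a formyl group. C5 carries the carbonyl carbon C7, and a ring methylene stands next to it. C2 and C9 are the two ends of the ring double bond, with C2 joined to C6 and C9 joined to C5. The lactone bridge, C7 and O1, spans C5 and C6. On the right stand carbon dioxide and a six-membered ring with two double bonds, which keeps the fluorine and the formyl group on one carbon.

As drawn, from left to right, this step is a retro-Diels-Alder loss of carbon dioxide from the bicyclic adduct of a 2-pyrone and an alkene.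

C5-C7 breaks and C6-O1 breaks. C5-C9 rises to a double bond, C2-C6 rises to a double bond, C9-C2 drops to a single bond, and O1-C7 rises to a double bond. That leaves some open questions for anyone planning around this step. How high is the pass that the molecule has to cross? From which point is it counted? How far does the answer move with the method, and with a solvent around the molecule?

For every number below, take the setting, unless another is named: electronic energy, ωB97M-V/def2-TZVP//B3LYP-D3(BJ)/def2-SVP, the gas phase, with a barrier measured from the reactant at its lowest located minimum. For this saddle point the calculation finds a 39.5 kcal/mol barrier in electronic energy above the reactant at its lowest located minimum at ωB97M-V/def2-TZVP//B3LYP-D3(BJ)/def2-SVP in the gas phase.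

Now the zero of the count. One molecule stands on the left, with no second partner to separate from. The second count on this path comes to a 39.5 kcal/mol barrier in electronic energy above the minimum at the reactant end of the path at ωB97M-V/def2-TZVP//B3LYP-D3(BJ)/def2-SVP in the gas phase.

Next comes the method, with the geometries held as they are. Level after level on the same structures (the saddle point and the minima on both sides, from B3LYP-D3(BJ)/def2-SVP), the barrier in electronic energy above the reactant at its lowest located minimum in the gas phase reads 32.2 kcal/mol at B3LYP-D3(BJ)/def2-SVP, 40.0 kcal/mol at M06-2X/def2-TZVP, 35.6 kcal/mol at PBE0-D3(BJ)/def2-TZVP, 39.6 kcal/mol at ωB97X-D/def2-SVP and 39.5 kcal/mol at ωB97M-V/def2-TZVP. Those structures come from B3LYP-D3(BJ)/def2-SVP, the reference for three comparisons. Set against B3LYP-D3(BJ)/def2-SVP, M06-2X/def2-TZVP//B3LYP-D3(BJ)/def2-SVP raises the barrier, counted from the reactant at its lowest located minimum, by 7.8 kcal/mol; both barriers are in electronic energy in the gas phase. The next comparison keeps the same reference: set against B3LYP-D3(BJ)/def2-SVP, PBE0-D3(BJ)/def2-TZVP//B3LYP-D3(BJ)/def2-SVP raises the barrier, counted from the reactant at its lowest located minimum, by 3.4 kcal/mol; both barriers are in electronic energy in the gas phase. The third one does too: set against B3LYP-D3(BJ)/def2-SVP, ωB97X-D/def2-SVP//B3LYP-D3(BJ)/def2-SVP raises the barrier, counted from the reactant at its lowest located minimum, by 7.4 kcal/mol; both barriers are in electronic energy in the gas phase.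

Last comes the solvent, with two continuum models for each of two solvents. Going from the gas phase to a conductor-like polarizable continuum model of acetonitrile at B3LYP-D3(BJ)/def2-SVP, in electronic energy, lowers the barrier, counted from the reactant at its lowest located minimum, by 1.5 kcal/mol. The other model of that solvent comes next: going from the gas phase to the SMD (solvation model based on density) continuum model of acetonitrile at B3LYP-D3(BJ)/def2-SVP, in electronic energy, lowers the barrier, counted from the reactant at its lowest located minimum, by 1.2 kcal/mol. Then the second solvent: going from the gas phase to a conductor-like polarizable continuum model of toluene at B3LYP-D3(BJ)/def2-SVP, in electronic energy, moves the barrier, counted from the reactant at its lowest located minimum, by 0.7 kcal/mol: the two values count as about the same. Its other model completes the set: going from the gas phase to the SMD (solvation model based on density) continuum model of toluene at B3LYP-D3(BJ)/def2-SVP, in electronic energy, moves the barrier, counted from the reactant at its lowest located minimum, by 0.6 kcal/mol: the two values count as about the same.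

Where does the step lead? The step shows a -13.0 kcal/mol reaction energy in electronic energy between the minima at the two ends of the path at B3LYP-D3(BJ)/def2-SVP in the gas phase. The path ends with a -9.0 kcal/mol reaction energy in electronic energy between the minima at the two ends of the path at ωB97M-V/def2-TZVP//B3LYP-D3(BJ)/def2-SVP in the gas phase.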